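Put yourself in the forecaster's seat for a moment. What did it have in front of it? The drawn reactant `[H]/N=[CH:7]\[C:3](C)=[C:9](\O)[O:4]C`, the two drawn products `[H]/N=[CH:7]\[O:4]C` and `C[C:3]#[C:9]O`, and the list of bonds that change. What did it lack? Every number: no geometry, no energy, no bond order.

Read the structures with me. C7 is the imine carbon, and it is bonded to C3. C3 carries a methyl group and is doubly bonded to C9. C9 carries a hydroxyl group and the methoxy oxygen O4. In the products O4 sits on C7, and C3 and C9 have left as a molecule of their own. So C7-O4 forms, C3-C7 breaks and C9-O4 breaks. The double bond between C3 and C9 is drawn as a triple bond on the product side. The reacting atoms C7, C3, C9 and O4 make a ring of four atoms at the transition state.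

How did the forecaster get from there to its guesses? The forecaster reasoned that a four-membered array of this kind should suffer from poor orbital overlap. It reasoned that C3 and C9 would have to straighten toward a linear arrangement while still attached to the departing atoms. In the forecaster's view the hydroxyl and methyl groups would give only mild help to the developing triple bond. It thought that the nitrogen lone pair could assist the arrival of O4 at C7, but it expected no strong push-pull arrangement that could open a polar way through. The forecaster judged the two fragments to be less stable than the conjugated reactant, so it expected a transition state lying late on the path. From all this it expected a costly climb, with both breaking bonds already stretched a good way.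

Now to the computed geometry. Start with the carbon-carbon bond that has to go. The optimised structures show C3-C7 at 1.48 Å at the reactant end of the path and C3-C7 at 1.70 Å at the transition state. The forecast of 2.10 Å for C3-C7 came out 0.40 Å too long.

And the bond from C9 to the methoxy oxygen? The calculation finds C9-O4 at 1.36 Å at the reactant end of the path and then C9-O4 at 2.04 Å at the transition state. On this length, the forecast of 1.95 Å for C9-O4 came out 0.09 Å too short, which counts as a hit.

The new bond completes the ring, and for it the saddle point has C7-O4 at 1.58 Å, against C7-O4 at 1.37 Å at the product end of the path.

How far has each bond come? You need a convention before you can ask that: bond orders are Wiberg bond orders in the IAO basis and charges are IAO charges, at B3LYP-D3(BJ)/def2-SVP. On that scale C9-O4 stands at 76% of its change in bond order at the transition state, and C7-O4 stands at 65% of its change in bond order. For the carbon-carbon bond, C3-C7 stands at 40% of its change in bond order. The bond between the two departing carbons has a C9-C3 bond order of 2.04. On average the three forming and breaking bonds stand at 60% of their change in bond order. Where does that put the saddle point on the path? The blind forecast that the transition state would be late holds: the transition state is late.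

That leaves the energies, and again a convention comes in front of them: energies are given in electronic energy at ωB97M-V/def2-TZVP//B3LYP-D3(BJ)/def2-SVP in the gas phase, unless something else is named, and a barrier is counted from the minimum at the reactant end of the path. For the two ends of the path the computation yields a reaction energy of 35.9 kcal/mol in electronic energy between the minima at the two ends of the path at ωB97M-V/def2-TZVP//B3LYP-D3(BJ)/def2-SVP in the gas phase. How high is the climb? You can see two other functionals on the same geometries: one gives a barrier of 94.3 kcal/mol in electronic energy above the minimum at the reactant end of the path at B3LYP-D3(BJ)/def2-SVP in the gas phase. Another gives a barrier of 97.4 kcal/mol in electronic energy above the minimum at the reactant end of the path at M06-2X/def2-TZVP//B3LYP-D3(BJ)/def2-SVP in the gas phase. The third functional gives a barrier of 96.1 kcal/mol in electronic energy above the minimum at the reactant end of the path at ωB97M-V/def2-TZVP//B3LYP-D3(BJ)/def2-SVP in the gas phase. As for the height, the blind forecast of 62.0 kcal/mol for the barrier in electronic energy above the minimum at the reactant end of the path at ωB97M-V/def2-TZVP//B3LYP-D3(BJ)/def2-SVP in the gas phase came out 34.1 kcal/mol too low.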